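What changes between the two sides of this step, `CC(C)c1cc[c:1]([N+:3]#[C-:4])cc1>>CC(C)c1cc[c:1]([C:4]#[N:3])cc1`?

Let us read it off the drawing, atom by atom. The reacting atoms are C1, N3 and C4. On the left stands `[C-:4]#[N+:3][c:1]1ccc(C(C)C)cc1`: the ring carbon C1 carries the isocyanide group through its nitrogen N3, C4 is the outer end of that group, and an isopropyl group sits para to C1. On the right stands `CC(C)c1ccc(C#N)cc1`.

As drawn, from left to right, this step is a rearrangement of an isocyanide to a nitrile.

The new bond on the product side is C1-C4, which attaches the ring to the carbon of a cyano group. The bond that is gone is C1-N3, the link that held the ring to nitrogen on the left. One bond forms and one breaks, both at C1, and the old and the new partner of that ring carbon come from the same group. In the reactant as drawn, a triple bond joins N3 and C4, with a formal plus charge on N3 and a formal minus charge on C4. In the product as drawn, neither atom carries a formal charge, N3 is the terminal atom, and C4 stands between it and the ring. Nothing comes in from outside and nothing leaves: the atoms on the left are the atoms on the right.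

The class is one in which one molecule becomes another; both reaction energies are taken between the reactant and the product, each at its lowest located minimum, the reactant side's energy being taken off the product side's; everything here is at B3LYP-D3(BJ)/def2-SVP in the gas phase, the geometries and harmonic frequencies too; 298.15 K, every species an ideal gas at 1 atm.

This step's reaction energy is -19.5 kcal/mol in electronic energy and -19.1 kcal/mol in free energy: a correction of +0.4 kcal/mol.

+0.1 kcal/mol is the entropy term by itself: with the count of molecules unchanged, translation carries over and rotation nearly so; the remaining +0.3 kcal/mol of the correction comes from zero-point energy and thermal enthalpy.

Leaving the class aside and counting all 14,077 computed steps in which one molecule becomes another, none larger than 26 non-hydrogen atoms, around a median of 0.0 kcal/mol, four in five of the corrections lie from -1.7 kcal/mol to +2.8 kcal/mol; a step of an unknown class can go by its electronic reaction energy alone, give or take 2.8 kcal/mol.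

+0.4 kcal/mol is the median correction of 192 counted steps of this one class; four in five of them lie from +0.1 kcal/mol to +0.5 kcal/mol; the step told here stands inside that range.

The finer rule puts the reaction energy in free energy of a further step of the class at its electronic reaction energy plus 0.4 kcal/mol, margin 0.3 kcal/mol (how far that range reaches from its median); such a margin covers the correction alone and says nothing of how accurate either reaction energy is.

Worked on this step, the rule by the count of molecules keeps -19.5 kcal/mol; computed: -19.1 kcal/mol; 0.4 kcal/mol apart, inside the count's margin of 2.8 kcal/mol.

The class's rule on this step: -19.5 kcal/mol plus 0.4 kcal/mol gives -19.1 kcal/mol, which is the computed value to the tenth; the nearer estimate is the class's.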